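Look at what sits on the reacting atoms in `[CH2:3]=[S+:7][O-:5].C[C:4]#[C:6]c1ccc(C#N)cc1>>C[C:4]1=[C:6](c2ccc(C#N)cc2)[O:5][S:7][CH2:3]1`. The three-atom partner, `[CH2:3]=[S+:7][O-:5]`, is a short chain: a methylene end, C3, double-bonded to S7, and S7 singly bonded to O5. S7 carries the formal plus charge and O5 the formal minus charge. The chain ends are C3 and O5, and S7 stands in the middle. The other partner, `C[C:4]#[C:6]c1ccc(C#N)cc1`, is an internal alkyne. C4 bears a methyl group. C6 bears an aryl ring, and that ring carries a cyano group at the position opposite C6. The methyl group, the aryl ring and the cyano group appear unchanged on both sides of the arrow.

Which end of the chain joins which alkyne carbon? The drawn product `C[C:4]1=[C:6](c2ccc(C#N)cc2)[O:5][S:7][CH2:3]1` answers that. C3 is bonded to C4, the carbon with the methyl group, and O5 is bonded to C6, the carbon with the aryl ring. Two bonds form, C3-C4 and O5-C6. C3-S7 drops to a single bond, and C4-C6 drops to a double bond. The product has a ring of five atoms, running C3, S7, O5, C6, C4 and back to C3. C3 is now a ring methylene group between C4 and S7. The formal charges of the three-atom partner are gone from the drawing. Every atom of both partners is still there in the product: nothing leaves, and the two partners simply add to each other. At the saddle point the reacting atoms form a ring of five atoms.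

How high is the barrier to this ring closure? Energies are electronic, at B3LYP-D3(BJ)/def2-SVP; the barrier is counted from the complex of the two partners; each number in a solvent rests on single points at the gas-phase geometries and is set against the gas phase; 0.5 kcal/mol or less counts as about the same. The calculation finds a barrier of 19.7 kcal/mol in the gas phase for this step. In acetonitrile the conductor-like model lowers the barrier by 0.3 kcal/mol and SMD lowers it by 1.1 kcal/mol: the first counts as about the same as in the gas phase. In toluene the conductor-like model lowers the barrier by 0.1 kcal/mol and SMD lowers it by 0.8 kcal/mol: the first counts as about the same as in the gas phase. Acetonitrile and toluene leave the barrier about where the other does, 0.2 kcal/mol apart, both in the conductor-like model. The charges are IAO charges. The labelled atoms are C3, S7 and O5 of the three-atom partner and C4 and C6 of the alkyne, and at them C3-C4 and O5-C6 form, C3-S7 drops to a single bond and C4-C6 drops to a double bond. Signs aside, the labelled atoms bear 0.39 e less charge at the transition state than at the reactant end of the path. Take 100 steps computed alike whose labelled atoms bear over 0.10 e less charge, signs aside, at the transition state: acetonitrile in the conductor-like model lowers the barrier in 30 of them, leaves it about the same in 35 and raises it in 35; this step is among the 35 with about the same barrier; in SMD acetonitrile lowers this step's barrier. On the same geometries the more reliable ωB97M-V/def2-TZVP gives this step a gas-phase barrier of 27.3 kcal/mol.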